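`c1ccc([C:10]2=[C:7](C3CCC3)[C:8](=[O:2])[C:6](=[O:5])[O:1]2)cc1>>[O+:5]#[C-:6].c1ccc([C:10](=[O:1])[C:7](C2CCC2)=[C:8]=[O:2])cc1`

`FC(F)(F)[C:7]1=[C:10](c2ccccc2)[O:1][C:6](=[O:5])[C:8]1=[O:2]>>[O+:5]#[C-:6].FC(F)(F)[C:7]([C:10](c1ccccc1)=[O:1])=[C:8]=[O:2]`

As drawn, from left to right, either reaction is a loss of carbon monoxide from a furan-2,3-dione to an alpha-oxoketene.

The single change between the two structures is the group on C7: a cyclobutyl ring in the cyclobutyl member, a trifluoromethyl group in the trifluoromethyl member. The rest of the drawing is common to both. Each starting material is a five-membered ring carrying a phenyl group. Going round that ring from the oxygen, the atoms are O1, C6, C8, C7 and C10, and C10 closes back onto O1. C6 is the lactone carbonyl carbon and bears O5, C8 is the ketone carbon and bears O2, and C7 and C10 share the ring double bond, with the phenyl group on C10.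

In both members two bonds break, O1-C6 and C6-C8, and none forms. C6 comes out of the ring with O5 still on it, C6-O5 rises to a triple bond, and that pair of atoms is the carbon monoxide. The ring is now an open chain. O1-C10 rises to a double bond, which gives a phenyl ketone. C7-C10 drops to a single bond. C8-C7 rises to a double bond, so C7, C8 and O2 make up the ketene. C7 stands in neither breaking bond. It is bonded directly to C8, which loses its bond to C6. The changed group stays on C7 in the organic product, on the carbon between the ketene and the ketone.

No structure is optimised anew in the solvent model: the geometries are the gas-phase ones; the barriers are told in electronic energy, all of them at B3LYP-D3(BJ)/def2-SVP; the zero of both barriers is the reactant at its lowest located minimum; a gap is called only where it is larger than 1.0 kcal/mol.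

In the gas phase the calculation gives 34.2 kcal/mol for the cyclobutyl member and 32.1 kcal/mol for the trifluoromethyl member; the trifluoromethyl member's is the lower by 2.1 kcal/mol.

The cyclobutyl member's barrier stands at 37.1 kcal/mol and the trifluoromethyl member's at 35.4 kcal/mol in a conductor-like polarizable continuum model of acetonitrile; between the two lies a gap of 1.7 kcal/mol, the trifluoromethyl member being the lower.

From the gas phase to the conductor-like model of acetonitrile the cyclobutyl member's barrier moves by +2.9 kcal/mol and the trifluoromethyl member's by +3.3 kcal/mol; the trifluoromethyl member's barrier less the cyclobutyl member's makes a gap of -2.1 kcal/mol before the change and of -1.7 kcal/mol after, a move of 0.4 kcal/mol.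

Over 345 counted pairs, made of 238 reactions of this class, barriers move by 3.0 kcal/mol in the median, gaps by 0.4 kcal/mol, each taken without its sign; in eight of ten pairs the gap moves by 0.9 kcal/mol at most; among the 196 pairs with a called gap in the gas phase the order is the same in the conductor-like model of acetonitrile for 183, the other way round for none and too close to call for 13; this pair is among those counted.

Turning to a further pair of the class, what the gap is in the gas phase serves as the estimate in the conductor-like model of acetonitrile, and 0.9 kcal/mol is what eight of ten keep within; a barrier by itself moves by 3.0 kcal/mol in the median, at least twice as far as a gap (0.4 kcal/mol); these numbers are on the change of medium alone, not on how true the continuum model is.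

The gap of this pair moves by 0.4 kcal/mol, which lies within the 0.9 kcal/mol of eight in ten; the order of the two holds, with the trifluoromethyl member the lower in the gas phase as in the conductor-like model of acetonitrile.

How often such an estimate holds was counted on some computed cases of the class; for further cases it may hold less often.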